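A: The bonds to account for in `Brc1ccc([S@+:6]([CH2-:8])[CH2:9][CH3:5])cc1>>Brc1ccc([S:6][CH3:8])cc1.[CH2:9]=[CH2:5]` are these: H5-C8 forms, H5-C5 breaks and C9-S6 breaks.

B: And C5-C9?

A: C5-C9 rises to a double bond in the drawing. C8 carries the formal negative charge, S6 carries the formal positive one, and C5, which bears H5, is joined to S6 through C9.

B: How do you class the step?

A: As drawn, from left to right, this step is an alpha',beta elimination of a free sulfonium ylide over five centres, the ylide carbon taking the beta hydrogen, giving an alkene and a sulfide.

B: Two questions, then. How high is the saddle point of this step, and how does that number move from one kind of energy to the next?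

A: Unless something else is named, barriers are counted from the reactant at its lowest located minimum and given in electronic energy, in the gas phase, at ωB97M-V/def2-TZVP//B3LYP-D3(BJ)/def2-SVP. On that footing the calculation finds a barrier that comes to 20.5 kcal/mol in electronic energy above the reactant at its lowest located minimum at ωB97M-V/def2-TZVP//B3LYP-D3(BJ)/def2-SVP in the gas phase.

B: What does the same saddle point give with zero-point energy?

A: The step then has a barrier that comes to 18.2 kcal/mol in electronic energy with zero-point energy above the reactant at its lowest located minimum at ωB97M-V/def2-TZVP//B3LYP-D3(BJ)/def2-SVP in the gas phase.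

B: And in enthalpy?

A: Here the step shows a barrier that comes to 17.8 kcal/mol in enthalpy above the reactant at its lowest located minimum at ωB97M-V/def2-TZVP//B3LYP-D3(BJ)/def2-SVP in the gas phase.

B: Free energy next, with every vibration harmonic.

A: The saddle point stands at a barrier that comes to 18.4 kcal/mol in free energy (harmonic, 1 atm) above the reactant at its lowest located minimum at ωB97M-V/def2-TZVP//B3LYP-D3(BJ)/def2-SVP in the gas phase.

B: What is the treatment of low modes after Grimme?

A: Each vibration's entropy lies between that of a harmonic oscillator and that of a free rotor, the softer the vibration the closer to the rotor, while zero-point energy and enthalpy stay harmonic.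

B: And what does the saddle point come to under that treatment?

A: The step has a barrier that comes to 18.5 kcal/mol in free energy (low modes after Grimme, 1 atm) above the reactant at its lowest located minimum at ωB97M-V/def2-TZVP//B3LYP-D3(BJ)/def2-SVP in the gas phase.

B: Last, the standard state. What happens when a concentration takes the place of a pressure as the standard?

A: Harmonic vibrations then give a barrier that comes to 18.4 kcal/mol in free energy (harmonic, 1 M) above the reactant at its lowest located minimum at ωB97M-V/def2-TZVP//B3LYP-D3(BJ)/def2-SVP in the gas phase. With the low modes after Grimme, the same change gives a barrier that comes to 18.5 kcal/mol in free energy (low modes after Grimme, 1 M) above the reactant at its lowest located minimum at ωB97M-V/def2-TZVP//B3LYP-D3(BJ)/def2-SVP in the gas phase.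

B: Where does the step lead, once the former H5 is on C8 and C9-S6 is gone?

A: The path has a reaction energy of -34.3 kcal/mol in electronic energy between the minima at the two ends of the path at B3LYP-D3(BJ)/def2-SVP in the gas phase. The step has a reaction energy of -29.9 kcal/mol in electronic energy between the minima at the two ends of the path at ωB97M-V/def2-TZVP//B3LYP-D3(BJ)/def2-SVP in the gas phase.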